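The cyclobutyl member: `C1CC(/[CH:9]=[CH:7]/[CH2:2][SiH3:8])C1>>C1CC([C@@H:9]([SiH3:8])[CH:7]=[CH2:2])C1`. The 4-(trifluoromethyl)phenyl member: `FC(F)(F)c1ccc(/[CH:9]=[CH:7]/[CH2:2][SiH3:8])cc1>>FC(F)(F)c1ccc([C@@H:9]([CH:7]=[CH2:2])[SiH3:8])cc1`. One class holds both reactions shown: taken from left to right as drawn, either one is a 1,3-silyl shift of an allylsilane.

Both reactions share one reacting core: a chain of three carbons, C2, C7 and C9, and a silyl group with its silicon Si8. On the left-hand side of each stands an allylsilane: Si8 is bonded to the methylene carbon C2, C2 is joined to C7 by a single bond, and C7 is joined to C9 by a double bond. On the right-hand side stands the isomer with the silyl group at the other end of the chain: Si8 is bonded to C9, now a stereocentre, and C2 is a terminal methylene. The bond Si8-C9 is new on the right-hand side, and the bond Si8-C2 is gone. C7-C9 drops to a single bond, and C2-C7 rises to a double bond. The one group that is changed stands on C9: the cyclobutyl member has a four-membered carbon ring there, and the 4-(trifluoromethyl)phenyl member has a benzene ring with its trifluoromethyl group at the ring position opposite the carbon bonded to C9. On both sides of each reaction, this ring is bonded directly to C9, an atom whose bonds change.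

Reaction energies are ranked with their signs, the more negative being the lower, and not ranked at 1.0 kcal/mol or less apart; what is compared throughout is the electronic reaction energy at B3LYP-D3(BJ)/def2-SVP; a reaction energy is, for both members, the difference between the reactant and the product, each at its lowest located minimum, left-hand side subtracted from right-hand side; reactants and products keep their gas-phase structures, and the solvent model is applied to these in a single-point calculation. In the gas phase the cyclobutyl member shows a reaction energy of 3.0 kcal/mol, the 4-(trifluoromethyl)phenyl member one of 6.5 kcal/mol; the difference comes to 3.5 kcal/mol, and the lower value belongs to the cyclobutyl member. Taken in a conductor-like polarizable continuum model of toluene, the reaction energy is 3.0 kcal/mol in the cyclobutyl member's case and 6.5 kcal/mol in the 4-(trifluoromethyl)phenyl member's; the two differ by 3.5 kcal/mol, with the cyclobutyl member the lower. The difference, the 4-(trifluoromethyl)phenyl member's reaction energy less the cyclobutyl member's, is itself a reaction energy: that of a formal exchange, the 4-(trifluoromethyl)phenyl member's reaction run forwards and the cyclobutyl member's run backwards. The step from the gas phase to the conductor-like model of toluene changes the reaction energy of the cyclobutyl member by 0.0 kcal/mol and that of the 4-(trifluoromethyl)phenyl member by 0.0 kcal/mol: the difference stays at +3.5 kcal/mol, the same to the tenth. In this class, where 253 pairs of 195 reactions are counted, a reaction energy shifts by 0.1 kcal/mol in the median, a difference by 0.1 kcal/mol (sizes only); eight in ten differences change by 0.3 kcal/mol at most; 141 pairs can be ranked in the gas phase, and in the conductor-like model of toluene the ranking is unchanged in 135, reversed in none and lost, as too close, in 6; this pair is one of the pairs counted for the class. If a pair is a new one of this class, the difference in the gas phase serves as the estimate in the conductor-like model of toluene, to within 0.3 kcal/mol eight times out of ten; in 135 of the 141 ranked pairs the lower member stays the same; single reaction energies are shifted no more than differences in this class: 0.1 kcal/mol against 0.1 kcal/mol in the median; the 0.3 kcal/mol reflects how the differences scatter, not how accurate the continuum model is. The rule holds exactly here: the difference is the same to the tenth at both settings; and the cyclobutyl member keeps the lower reaction energy from the gas phase to the conductor-like model of toluene.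

How often such an estimate holds was counted on some computed cases of the class; for further cases it may hold less often.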